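`O=c1o[cH:5][cH:3][cH:4][c:2]1C(F)(F)F.c1ccc([C:1]#[CH:8])nc1>>O=C1O[C@H:5]2[CH:3]=[CH:4][C@:2]1(C(F)(F)F)[CH:8]=[C:1]2c1ccccn1`

`O=c1o[cH:5][cH:3][cH:4][c:2]1C(F)(F)F.[CH:8]#[CH:1]>>O=C1O[C@H:5]2[CH:3]=[CH:4][C@:2]1(C(F)(F)F)[CH:8]=[CH:1]2`

Read from left to right, both reactions drawn here are of one class: each is a Diels-Alder reaction of a 2-pyrone with an alkyne.

Both reactions start from one and the same pyrone, `O=c1o[cH:5][cH:3][cH:4][c:2]1C(F)(F)F`, a six-membered lactone ring that carries a trifluoromethyl group. Around the ring, the carbonyl carbon is bonded to the ring oxygen, and the ring oxygen to C5; then come C3, C4 and C2, and C2 closes the ring back to the carbonyl carbon. As drawn, the ring holds the double bonds C2-C4 and C3-C5, and the trifluoromethyl group stands on C2. The partner in each case is an alkyne with the triple bond C8-C1, and C8 bears a hydrogen in both. Two bonds form, C2-C8 and C5-C1, and no bond breaks. C4-C3 rises to a double bond, C2-C4 and C3-C5 each drop to a single bond, and C8-C1 is a double bond in the product.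

The one group that is changed stands on C1, an atom that gains a bond. The 2-pyridyl member has a 2-pyridyl group there, joined through the ring carbon next to the pyridine nitrogen, as in `[CH:8]#[C:1]c1ccccn1`; the hydrogen member has a hydrogen there, as in `[CH:8]#[CH:1]`. The products, `O=C1O[C@H:5]2[CH:3]=[CH:4][C@:2]1(C(F)(F)F)[CH:8]=[C:1]2c1ccccn1` and `O=C1O[C@H:5]2[CH:3]=[CH:4][C@:2]1(C(F)(F)F)[CH:8]=[CH:1]2`, are bridged bicyclic lactones. C5 and C2 are their bridgeheads, linked by three bridges of two atoms each: C3-C4, C8-C1, and the ring oxygen with the carbonyl carbon.

The energies at both levels rest on the geometries optimised at B3LYP-D3(BJ)/def2-SVP; which barrier is the lower is said only for gaps over 1.0 kcal/mol; both members' barriers are counted from the separated molecules; all barriers here are electronic energies in the gas phase.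

The 2-pyridyl member's barrier stands at 13.9 kcal/mol and the hydrogen member's at 17.9 kcal/mol at B3LYP-D3(BJ)/def2-SVP, a gap of 4.0 kcal/mol with the 2-pyridyl member as the lower.

The barriers at ωB97M-V/def2-TZVP are 19.2 kcal/mol for the 2-pyridyl member and 22.2 kcal/mol for the hydrogen member, a gap of 3.0 kcal/mol with the 2-pyridyl member as the lower.

Set against B3LYP-D3(BJ)/def2-SVP, ωB97M-V/def2-TZVP moves the 2-pyridyl member's barrier by +5.3 kcal/mol and the hydrogen member's by +4.3 kcal/mol: the gap (the hydrogen member's barrier less the 2-pyridyl member's) goes from +4.0 kcal/mol to +3.0 kcal/mol and so moves by 1.0 kcal/mol.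

For the 533 pairs counted in this class, which 315 reactions make up, barriers move by 4.6 kcal/mol in the median, gaps by 0.6 kcal/mol, each taken without its sign; in eight of ten pairs the gap moves by 1.4 kcal/mol at most; the order that is called at B3LYP-D3(BJ)/def2-SVP, in 344 pairs, stands at ωB97M-V/def2-TZVP in 251, is turned round in 14 and is too close to call in 79; this pair is among those counted.

When a further pair of the class is taken up, the gap at B3LYP-D3(BJ)/def2-SVP stands for the gap at ωB97M-V/def2-TZVP, give or take 1.4 kcal/mol in eight cases of ten; a single barrier is another matter: its median move, 4.6 kcal/mol, is at least twice the gap's, 0.6 kcal/mol; the 1.4 kcal/mol comes from the spread of the gaps' moves and says nothing of the error of either level.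

Here the gap moves by 1.0 kcal/mol, which is within the allowance of 1.4 kcal/mol; the pair's order holds: the 2-pyridyl member has the lower barrier at B3LYP-D3(BJ)/def2-SVP and at ωB97M-V/def2-TZVP.

How often such an estimate holds was counted on some computed cases of the class; for further cases it may hold less often.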